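Before anything is claimed, what do the drawings themselves show? The azide `CS(=O)(=O)[N:7]=[N+:5]=[N-:2]` carries a methanesulfonyl group on N7, the nitrogen at one end of its chain of three nitrogens; N5 stands in the middle and N2 at the free end. The alkyne `c1ccc([C:1]#[CH:3])nc1` carries a pyridine ring on C1, joined through the ring carbon next to the ring nitrogen, while C3 bears only hydrogen. Each partner therefore has two distinct ends, one with a substituent and one without.

What has to be known next is which ends can meet. On the path called substituted carbon at terminal nitrogen, N7-C3 and N2-C1 form, as drawn in `CS(=O)(=O)[N:7]=[N+:5]=[N-:2].c1ccc([C:1]#[CH:3])nc1>>CS(=O)(=O)[n:7]1[n:5][n:2][c:1](-c2ccccn2)[cH:3]1`. On the path called substituted carbon at substituted nitrogen, N7-C1 and N2-C3 form, as drawn in `CS(=O)(=O)[N:7]=[N+:5]=[N-:2].c1ccc([C:1]#[CH:3])nc1>>CS(=O)(=O)[n:7]1[n:5][n:2][cH:3][c:1]1-c1ccccn1`. The products are `CS(=O)(=O)[n:7]1[cH:3][c:1](-c2ccccn2)[n:2][n:5]1` and `CS(=O)(=O)[n:7]1[n:5][n:2][cH:3][c:1]1-c1ccccn1`, each a ring of three nitrogens and two carbons. In both, the methanesulfonyl group stays on N7. The pyridine ring stands on the carbon bonded to N2 in the one product and on the carbon bonded to N7 in the other.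

What could be said from these drawings alone? The forecaster reasoned that the methanesulfonyl group would drain electron density from the azide and make N7 its electrophilic end, and that N2 would remain the nucleophilic end, but this ranking of the ends is mistaken: in an azide the substituted nitrogen, here N7, is the nucleophilic end and the terminal nitrogen, N2, the electrophilic one. The forecaster reasoned that the pyridine ring would polarise the triple bond and leave C3 as the nucleophilic carbon and C1 as the electrophilic one, a ranking that is probably mistaken too, as this electron-poor ring tends to make the far carbon, C3, the electrophilic one. From its own premises, the forecaster argued that the matched pairing would be N7 with C3 and N2 with C1. The forecaster thought that this pairing would also put the methanesulfonyl group and the pyridine ring on opposite corners of the new ring. The forecaster expected that the substituted carbon at terminal nitrogen path would have the lower barrier. It also guessed how wide the gap between the two barriers would be.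

Unless something else is named, barriers are counted from the separated molecules and given in electronic energy, in the gas phase, at ωB97M-V/def2-TZVP//B3LYP-D3(BJ)/def2-SVP. The blind forecast that the substituted carbon at terminal nitrogen path would have the lower barrier does not hold: the barrier in electronic energy above the separated molecules at ωB97M-V/def2-TZVP//B3LYP-D3(BJ)/def2-SVP in the gas phase on the substituted carbon at terminal nitrogen path, 20.0 kcal/mol, is higher than that on the substituted carbon at substituted nitrogen path, 17.5 kcal/mol. For the width of the gap, the blind forecast of 2.5 kcal/mol for the gap by which the substituted carbon at terminal nitrogen path would lie below the other, both barriers taken in electronic energy above the separated molecules at ωB97M-V/def2-TZVP//B3LYP-D3(BJ)/def2-SVP in the gas phase, came out 5.0 kcal/mol too large.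

In the calculation, the substituted carbon at substituted nitrogen path is favoured over the substituted carbon at terminal nitrogen path, of the paths computed. Stated as a gap, the barrier in electronic energy above the separated molecules at ωB97M-V/def2-TZVP//B3LYP-D3(BJ)/def2-SVP in the gas phase of the substituted carbon at terminal nitrogen path lies 2.5 kcal/mol above that of the substituted carbon at substituted nitrogen path.

A gap is one number; what has to be known next is what the two transition states look like. For them, by bond order is meant the Wiberg bond order in the IAO basis, by charge the IAO charge, at B3LYP-D3(BJ)/def2-SVP. Does one saddle point stand further along its path than the other? The mean share of their change in bond order that the two forming bonds have made at the transition state of the substituted carbon at substituted nitrogen path, 23%, and that at the transition state of the substituted carbon at terminal nitrogen path, 23%, are about the same. Are the two new bonds in balance on each path? The measure to ask for is the synchronicity, and the paths show a synchronicity of 0.89 at the transition state of the substituted carbon at terminal nitrogen path and a synchronicity of 0.84 at the transition state of the substituted carbon at substituted nitrogen path. A closer look at one path is possible: N7-C3 and N2-C1 are about equally far along at the transition state of the substituted carbon at terminal nitrogen path. And where do the saddle points stand between the two ends of the reaction? The transition state is early in both paths.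

What of the charges on the atoms that meet? The charge on N7 at the transition state of the substituted carbon at substituted nitrogen path, -0.46 e, is more negative than that at the transition state of the substituted carbon at terminal nitrogen path, -0.43 e. The free end of the azide appears as N2 with a charge of -0.12 e at the transition state of the substituted carbon at substituted nitrogen path and as N2 with a charge of -0.10 e at the transition state of the substituted carbon at terminal nitrogen path. The carbon bearing the pyridine ring appears as C1 with a charge of 0.01 e at the transition state of the substituted carbon at substituted nitrogen path and as C1 with a charge of -0.05 e at the transition state of the substituted carbon at terminal nitrogen path. The carbon bearing hydrogen appears as C3 with a charge of -0.20 e at the transition state of the substituted carbon at substituted nitrogen path and as C3 with a charge of -0.17 e at the transition state of the substituted carbon at terminal nitrogen path.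

Where do the two products stand? The reaction energy in electronic energy between the separate, relaxed molecules of the two sides at ωB97M-V/def2-TZVP//B3LYP-D3(BJ)/def2-SVP in the gas phase on the substituted carbon at terminal nitrogen path, -70.9 kcal/mol, is lower than that on the substituted carbon at substituted nitrogen path, -66.4 kcal/mol.

One check on the gap remains, and it concerns the method behind the energies: the barrier in electronic energy above the separated molecules at B3LYP-D3(BJ)/def2-SVP in the gas phase on the substituted carbon at terminal nitrogen path, 14.7 kcal/mol, is higher than that on the substituted carbon at substituted nitrogen path, 9.5 kcal/mol.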